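`Fc1ccc([C:10]2=[C:4](Cl)[C:1](=[O:9])[C:5](=[O:3])[O:7]2)cc1>>[O+:3]#[C-:5].Fc1ccc([C:10](=[O:7])[C:4](Cl)=[C:1]=[O:9])cc1`

`N#Cc1cccc([C:10]2=[C:4](Cl)[C:1](=[O:9])[C:5](=[O:3])[O:7]2)c1>>N#Cc1cccc([C:10]([C:4](Cl)=[C:1]=[O:9])=[O:7])c1.[C-:5]#[O+:3]`

Taken from left to right as drawn, the one reaction is a loss of carbon monoxide from a furan-2,3-dione to an alpha-oxoketene and so is the other.

In both members the left-hand side is one molecule, a five-membered ring of C10, C4, C1, C5 and O7 with chlorine on C4, and the right-hand side is two molecules, carbon monoxide and an open-chain alpha-oxoketene. Carbon monoxide holds C5 and O3; the other labelled atoms all stand in the alpha-oxoketene. Two ring bonds are gone on the right-hand side: O7-C5 and C5-C1 break, so the ring is open and C5 is bonded to O3 alone. The right-hand side joins no pair of atoms that was unbonded on the left-hand side. What it has new lies in the drawn order of bonds. C5-O3 is double on the left-hand side and triple on the right-hand side. O7-C10 rises to a double bond, which makes C10 a ketone carbon. C1-C4 rises to a double bond, which gives the ketene unit of C4, C1 and O9. C4-C10 drops to a single bond.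

The one thing changed between the members is the aryl group on C10: 4-fluorophenyl in the one, 3-cyanophenyl in the other. On both sides it sits directly on C10, an atom whose bonds change: a ring carbon on the left-hand side, the ketone carbon on the right-hand side. The varied substituent itself stands further off, on the benzene ring: the fluorine of the 4-fluorophenyl member para to the attachment at C10, the cyano group of the 3-cyanophenyl member meta to it.

One definition serves both members: right-hand side less left-hand side, taken between the separate, relaxed molecules of the two sides; reaction energies are ranked with their signs, the more negative being the lower, and not ranked at 1.0 kcal/mol or less apart; at neither level is a structure relaxed again: reactants and products stand as optimised at B3LYP-D3(BJ)/def2-SVP; the reaction energies compared are electronic ones, for the gas phase.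

The 4-fluorophenyl member has a reaction energy of 29.0 kcal/mol at B3LYP-D3(BJ)/def2-SVP, the 3-cyanophenyl member one of 27.8 kcal/mol, so that the 3-cyanophenyl member lies 1.2 kcal/mol lower.

For the reaction energy at ωB97M-V/def2-TZVP the calculation returns 20.5 kcal/mol for the 4-fluorophenyl member and 19.3 kcal/mol for the 3-cyanophenyl member; the 3-cyanophenyl member's reaction energy is the lower of the two, by 1.2 kcal/mol.

The 3-cyanophenyl member's reaction energy less the 4-fluorophenyl member's equals the energy of an exchange on paper, in which the 3-cyanophenyl member's reaction runs forwards and the 4-fluorophenyl member's backwards.

The shifts from B3LYP-D3(BJ)/def2-SVP to ωB97M-V/def2-TZVP are -8.5 kcal/mol (the 4-fluorophenyl member) and -8.5 kcal/mol (the 3-cyanophenyl member): the difference stays at -1.2 kcal/mol, the same to the tenth.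

Within the class (345 counted pairs from 238 reactions), signs aside, the median is 8.0 kcal/mol for a reaction energy's shift and 0.5 kcal/mol for a difference's change, and 1.8 kcal/mol bounds the change in eight pairs out of ten; 200 pairs can be ranked at B3LYP-D3(BJ)/def2-SVP, and at ωB97M-V/def2-TZVP the ranking is unchanged in 177, reversed in none and lost, as too close, in 23; that count includes this pair.

In the case of one more pair from this class, estimate the difference at ωB97M-V/def2-TZVP by the one at B3LYP-D3(BJ)/def2-SVP; eight times out of ten the two lie within 1.8 kcal/mol; the ranking is kept in 177 of 200 ranked pairs; single reaction energies are shifted at least twice as much, 8.0 kcal/mol against 0.5 kcal/mol in the median; whether either level is right in itself, these counts do not say.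

The rule holds exactly here: the difference is the same to the tenth at both settings; the ranking is the same both times: the 3-cyanophenyl member lies lower at B3LYP-D3(BJ)/def2-SVP and at ωB97M-V/def2-TZVP.

How often such an estimate holds was counted on some computed cases of the class; for further cases it may hold less often.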